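Two new bonds are needed in `COC(=O)[C:1](C#N)=[N+:2]=[N-:8].O=C[CH:7]=[CH2:5]>>COC(=O)[C@:1]1(C#N)[N:2]=[N:8][CH2:5][C@@H:7]1C=O`: C1-C7 forms and N8-C5 forms, both in the same step. No bond breaks outright. C1-N2 drops to a single bond, and C7-C5 drops to a single bond. N2-N8 is drawn as a double bond on both sides of the arrow.

What does each reactant bring? The diazo compound `COC(=O)[C:1](C#N)=[N+:2]=[N-:8]` carries the ester group and the cyano group on C1, and C1 is doubly bonded to N2. N2 bears a formal positive charge and the end atom N8 a formal negative charge, so C1, N2 and N8 make a chain of three atoms with two open ends. The alkene `[CH2:5]=[CH:7]C=O` has an aldehyde group on C7, and C5 is the methylene end of its carbon-carbon double bond.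

Which end meets which? The labels settle it: C1 joins C7, the carbon that bears the aldehyde group, and N8 joins the methylene end C5. The two ends of the three-atom chain thus meet the two ends of the alkene unit.

What ring results? The product `COC(=O)[C@:1]1(C#N)[N:2]=[N:8][CH2:5][C@@H:7]1C=O` has a ring of five atoms, running C1, N2, N8, C5, C7 and closing back onto C1. No formal charge remains on N2 or N8. C1 holds the ester group, the cyano group, N2 and C7. C7 holds the aldehyde group, a hydrogen, C5 and C1. Both are drawn as stereocentres, and C5 is a methylene group bonded to N8.

What stands between the two ends of the path? At the saddle point, the reacting atoms form a ring of five atoms: C1, N2, N8, C5 and C7.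

How high is the barrier to this step?

Energies are electronic, at B3LYP-D3(BJ)/def2-SVP; the barrier is counted from the complex of the two partners; each number in a solvent rests on single points at the gas-phase geometries and is set against the gas phase; 0.5 kcal/mol or less counts as about the same.

The calculation gives the step a barrier of 20.4 kcal/mol in the gas phase.

For acetonitrile, the conductor-like model raises the barrier by 0.4 kcal/mol; SMD lowers it by 0.4 kcal/mol: both count as about the same as in the gas phase.

For toluene, the conductor-like model raises the barrier by 0.2 kcal/mol; SMD lowers it by 0.1 kcal/mol: both count as about the same as in the gas phase.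

Between the two solvents in the conductor-like model the barrier differs by 0.2 kcal/mol, which counts as about the same.

Charges are IAO charges.

The labelled atoms are the diazo carbon C1, its nitrogens N2 and N8, and the alkene carbons C7 and C5; at them C1-C7 forms, N8-C5 forms, C1-N2 drops to a single bond, C7-C5 drops to a single bond, and N2-N8 stands as a double bond in both drawings.

The labelled atoms bear 0.25 e less charge, whatever its sign, at the transition state than at the reactant end of the path.

Take the 7,221 steps computed alike whose labelled atoms bear over 0.10 e less charge, signs aside, at the transition state: in every 100 of them acetonitrile in the conductor-like model lowers the barrier in 31, leaves it about the same in 37 and raises it in 32; this step is among the 37 with about the same barrier; in SMD acetonitrile leaves this step's barrier about the same.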